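`[CH:9]1([c:6]2nc(N)nc(Cc3ccc(OC)cc3)c2)[CH2:2][CH2:1][N:3]([CH2:4][CH2:8]1)[C:7](=O)[CH3:5]`

Every bond on the board is the same on both sides of this step: the acetyl group sits on N3, the aminopyrimidine joins C9 through C6, and the methoxybenzyl arm hangs from the far side of that pyrimidine. Here is the molecule: `[CH:9]1([c:6]2nc(N)nc(Cc3ccc(OC)cc3)c2)[CH2:2][CH2:1][N:3]([CH2:4][CH2:8]1)[C:7](=O)[CH3:5]`. We read the moving part off the ring atoms C2-C1-N3-C4-C8-C9, with the bond C9-C2 closing the loop. The motion is a piperidine ring moving out of its chair. C6 on C9 is equatorial in the starting chair. Both geometries and energies stem from OrbMol v2, which is a neural network potential.

The forecaster began at N3, reasoning that the acetyl group held this nitrogen nearly planar through conjugation of its lone pair with the carbonyl, which flattened the ring there and left the chair somewhat strained from the start. It judged that the ring therefore began a little nearer the transition region than a plain cyclohexane, and that the softer torsions about the N3 bonds ought to trim the barrier slightly below the carbocyclic value. It then noted that the amide had to stay planar throughout, with methyl C5 and the carbonyl oxygen keeping much the same strain against C1 and C4 as those carbons twisted. The pyrimidine on C9 began equatorial and, in the forecaster's view, could take a pseudo-equatorial place in the twist-boat, which spared any serious axial penalty, though eclipsing around C9 in the transition region carried a modest steric cost. The forecaster set aside the pyrimidine's ring nitrogen and the methoxybenzyl arm as bystanders, with no hydrogen bond to the moving ring and little change in contact between arm and ring. It concluded that the barrier and the climb to the twist-boat came mostly from torsional strain only partly relieved by twisting.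

Now we put the calculation beside that reasoning. The ring starts as a chair and finishes as a twist-boat. The potential approximates ωB97M-V in def2-TZVPD. We walk along that path with chalk in hand. The zero is the first minimum, with gas-phase electronic energy. The path crosses a saddle point 7.1 kcal/mol above the start. The path was followed from a single starting conformer. The end lies 4.2 kcal/mol above the start. The far slope gives a barrier of 2.9 kcal/mol for the way back.

Next we follow the ring itself. In the chair the ring's puckering amplitude is 0.56 Å, at the transition state 0.61 Å, in the twist-boat 0.76 Å. At N3 we track the acetyl group. The sum of the three bond angles at N3 moves from about 360° through 360° at the saddle to about 360°. The tilt about N3-C7, counted from flat, is about 5° in the transition state.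

Now we hold the forecast against these numbers. On the barrier the forecaster offered 9.8 kcal/mol, which is 2.7 kcal/mol too high. The guess for the end minus the start, 5.0 kcal/mol, ended up 0.8 kcal/mol too high. We end the board at this minimum. This is the first leg of a ring inversion; the way on to the other chair was not computed.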